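The bonds to be made and broken stand in `C[S@:2](=[O:8])[C:3]1([CH:7]2CCC2)CCC1>>C[S:2][OH:8].C1C[C:3](=[C:7]2CCC2)C1`: H7-O8 forms, and H7-C7 and C3-S2 break. The step drawn here, read from left to right, is a sulfoxide syn elimination. The reactant, `C[S@:2](=[O:8])[C:3]1([CH:7]2CCC2)CCC1`, is a sulfoxide whose sulfur, S2, is a stereocentre as drawn and carries a methyl group, O8 and C3. C3 is a member of a four-membered carbocycle and bears no hydrogen: its four bonds go to S2, to C7 and to two methylene carbons of its ring. C7 is a member of another four-membered carbocycle; besides C3 and its two ring methylene neighbours, it carries H7, its one hydrogen. Along the drawn chain O8, S2, C3, C7, H7, the two ends are O8 and H7, and these are the atoms that join. The hydrocarbon product, `C1C[C:3](=[C:7]2CCC2)C1`, has the two four-membered rings joined at C3 and C7: C7-C3 rises to a double bond. The other product, `C[S:2][OH:8]`, is a sulfenic acid, with S2 singly bonded to O8 and O8 bearing the former H7. No structure was relaxed in a solvent model: each such model acts on the gas-phase geometries as they are; as its zero a barrier has the reactant at its lowest located minimum; all barriers rest on electronic energies from B3LYP-D3(BJ)/def2-SVP. This step has a barrier of 26.4 kcal/mol in the gas phase and one of 27.7 kcal/mol in a conductor-like polarizable continuum model of toluene; the shift with the change of medium is +1.3 kcal/mol. Among the steps counted for the class, 127 in all, a median shift of +1.1 kcal/mol is found, and a span of +0.4 kcal/mol to +1.6 kcal/mol for eight of ten; this step belongs to those counted and lies within that span. Where a further step of this class comes in, add 1.1 kcal/mol to its barrier in the gas phase to estimate the one in the conductor-like model of toluene, the margin being 0.7 kcal/mol (so far does the span reach from its median); the margin speaks of the shift alone and leaves open whether the continuum model is right; at 0.7 kcal/mol the margin is over half of the median's 1.1 kcal/mol: the rule says which way the barrier shifts rather than how far. With this step's own numbers the rule reads 26.4 kcal/mol plus 1.1 kcal/mol, or 27.5 kcal/mol, while the conductor-like model of toluene gives 27.7 kcal/mol; the gap, 0.2 kcal/mol, lies inside the margin; had nothing been added, 1.3 kcal/mol would lie between the two. B3LYP-D3(BJ)/def2-SVP puts this step's gas-phase barrier too low: on the same geometries ωB97M-V/def2-TZVP gives 39.8 kcal/mol.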